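Which groups sit at the reacting atoms of `C=C[CH2:3][CH2:1][O:6][C:4](SC)=[S:7]`? C3 is a methylene carbon that bears a vinyl group and H3. It is bonded to C1, a second methylene carbon, which carries O6. O6 links C1 to C4, and C4 bears a methylthio group and S7, drawn double-bonded to it.

What does the step make of this molecule? The reaction as drawn is `C=C[CH2:3][CH2:1][O:6][C:4](SC)=[S:7]>>C=C[CH:3]=[CH2:1].CS[C:4](=[O:6])[SH:7]`

The step drawn here, read from left to right, is a Chugaev elimination.

Which bonds break and form? H3 passes from C3 to S7: H3-C3 breaks and H3-S7 forms. C1-O6 breaks as well. At the saddle point the reacting atoms form a ring of six atoms.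

What is new in the products? C3-C1 rises to a double bond in the diene `C=C[CH:3]=[CH2:1]`. In `CS[C:4](=[O:6])[SH:7]`, O6-C4 rises to a double bond, C4-S7 drops to a single bond, and S7 now bears the former H3.

Both barriers are electronic energies in the gas phase, counted from the reactant at its lowest located minimum, on geometries from B3LYP-D3(BJ)/def2-SVP.

38.8 kcal/mol at B3LYP/def2-SVP, 38.3 kcal/mol at B3LYP-D3(BJ)/def2-SVP: this step's barrier moves by -0.5 kcal/mol between the two.

The 105 steps of its class computed alike show -0.4 kcal/mol in the median for that change, eight of ten between -1.7 kcal/mol and +0.7 kcal/mol: this step lies inside that span.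

In the median the class hardly moves, by -0.4 kcal/mol: what matters is the allowance; what carries over to a next step computed alike is the barrier at B3LYP/def2-SVP plus the class's median, with an allowance of 1.3 kcal/mol, as an estimate of the barrier at B3LYP-D3(BJ)/def2-SVP: the sum lay that near in eight of ten or more of the steps counted.

Taken as it is, this step's barrier at B3LYP/def2-SVP misses the one at B3LYP-D3(BJ)/def2-SVP by 0.5 kcal/mol; adding the median gives 38.4 kcal/mol and leaves 0.1 kcal/mol: within the allowance.

The 105 steps counted include this step.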